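`C/[CH:7]=[C:8](\C)N.C[CH2:5][O:4]N`

The ring in which the bonds change has four atoms at the saddle point, C5, C8, C7 and O4, and they come from the two molecules of this reaction: `C/[CH:7]=[C:8](\C)N.C[CH2:5][O:4]N>>C[CH:7]([O:4]N)[C:8](C)(N)[CH2:5]C`. A carbon-carbon bond forms, a carbon-oxygen bond forms, a carbon-oxygen bond breaks and a carbon-carbon double bond becomes a single bond: this pattern the step shares with the other members of its class, steps that start from two molecules, all from a public data set, all recomputed at one level. Membership goes by the changing bonds and by which of them share an atom, not by what else the molecules bear; the largest member has 10 non-hydrogen atoms.

One molecule, `C/[CH:7]=[C:8](\C)N`, is a four-carbon chain with a double bond between C7 and C8. C7 bears one hydrogen and a methyl group. C8 bears a methyl group and an amino group, so the nitrogen stands directly on the double bond. The other molecule, `C[CH2:5][O:4]N`, has an ethyl group on oxygen: its methylene carbon C5 carries two hydrogens and a methyl group and is bonded to O4, and O4 is also bonded to the nitrogen of an amino group. Two bonds form and one breaks between these molecules. C5-C8 forms, joining the methylene carbon to the amino-bearing carbon of the double bond. O4-C7 forms at the other carbon of that double bond. C5-O4 breaks, which parts the ethyl group from the oxygen. C8-C7 drops to a single bond. In the product, `C[CH:7]([O:4]N)[C:8](C)(N)[CH2:5]C`, C8 has four non-hydrogen neighbours: its methyl group, its amino group, C7 and the ethyl group attached through C5. C7 now bears its hydrogen, its methyl group, C8 and O4, with the amino group on that oxygen.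

One level throughout, B3LYP-D3(BJ)/def2-SVP, geometries and harmonic frequencies included; 298.15 K, ideal gases at 1 atm each; in this class two molecules meet at the saddle point; each barrier is taken from the separated molecules. From electronic to Gibbs free energy a barrier adds three changes: zero-point energy, thermal enthalpy, and entropy times minus the temperature. In electronic energy the barrier is 71.4 kcal/mol, in free energy 82.1 kcal/mol: this step's correction comes to +10.7 kcal/mol. At the saddle point the two partners travel and tumble as one body; the free motion that is lost shows in the entropy term, +12.4 kcal/mol by itself. Four in five of 170 counted steps of the class show a correction from +9.8 kcal/mol to +14.2 kcal/mol, median +12.6 kcal/mol; this step's correction lies inside that range. Adding 12.6 kcal/mol to the electronic barrier of each of these steps gave the one in free energy to within 2.8 kcal/mol in at least four cases in five: the margin to keep. Here: 71.4 kcal/mol plus 12.6 kcal/mol makes 84.0 kcal/mol, against 82.1 kcal/mol computed: 1.9 kcal/mol apart, inside the margin. On the same geometries the more reliable ωB97M-V/def2-TZVP gives this step an electronic barrier of 81.1 kcal/mol.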